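Every bond stays in place on both sides of this step, and the same atoms, rings and links appear at its start and at its end. Here is the molecule: `c1(-c2nc(ncc2)Nc2ccc3c([nH]nc3)c2)c([c:5](ccc1)[NH:4][C:7](=[O:2])[c:6]1[cH:1]cc(C(C)(C)C)cc1)C` A neural network potential named OrbMol v2 yielded both geometries and energies.

Now read the drawing from its centre. C7 carries O2 and joins C6, a carbon of a benzene ring with a tertiary butyl group at the opposite corner. N4 carries H4 and joins C5, a carbon of a second benzene ring. Beside C5 sits the ring carbon with the methyl group, and the next ring carbon holds a pyrimidine, which leads through an amino link to an indazole. The motion is a turn about the bond from carbon to nitrogen of an N-aryl amide.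

The drawing leaves you several questions. Where do the groups on N4 stand? In the first minimum C5 stands on the side of O2, and in the second minimum H4 does. In the first minimum the torsion angle O2-C7-N4-C5 is about 0°, at the transition state -61°, in the second minimum about -160°. The dihedral angle O2-C7-N4-H4 moves from about 170° through 71° in the transition structure to about 0°. At the transition state both groups on N4 lean toward O2, one on each face of the carbonyl plane.

What happens along the axis? C7-N4 runs from 1.37 Å in the first minimum to 1.45 Å at the saddle and to 1.37 Å in the second minimum. Does N4 keep its neighbours in one plane? At the saddle point the sum of the three bond angles at N4 comes to about 340°; it is 359° in the first minimum and 356° in the second minimum.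

Do the rings stay still? A turn about C5-N4 comes with the motion. The group joined through C7-C6 turns as well. C7-C6 measures 1.48 Å in the transition structure, against 1.50 Å in the first minimum and 1.50 Å in the second minimum. At the transition state the departure from flat about C7-C6 comes to about 5°; it is about 25° in the first minimum and about 35° in the second minimum. The potential imitates ωB97M-V in def2-TZVPD.

Now, what does the whole turn cost you? Barriers count from the starting form, as gas-phase electronic energy. The path from the first minimum climbs a barrier of 13.4 kcal/mol. A single starting conformer underlies the barrier. The step ends 1.5 kcal/mol above its start. The second minimum carries a barrier of 11.9 kcal/mol for the way back. Just one of the two ways over the top was computed.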